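Read the drawing from the labelled atoms outward: `FC(F)(F)c1ccc(-c2cc[c:1]([N+:8]#[C-:3])cc2)cc1>>FC(F)(F)c1ccc(-c2cc[c:1]([C:3]#[N:8])cc2)cc1`. On the left, C1 is a carbon of a benzene ring, and it carries one substituent, the isocyano group, attached through N8. N8 is drawn with a formal plus charge and the end atom C3 with a formal minus charge, and a triple bond joins the two. C3 carries nothing else: it is the bare end of the group. On either side of C1 the ring has a carbon bearing a hydrogen, and no substituent stands next to the reacting atoms. Opposite C1, at the para position, a single bond joins this ring to a second benzene ring, which has a trifluoromethyl group at its own para position. The trifluoromethyl group and the second ring are attached to none of the reacting atoms.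

The step drawn here, read from left to right, is a rearrangement of an isocyanide to a nitrile.

Count the atoms across the arrow and the same ones stand on both sides: one molecule goes in, one comes out, and no other reagent appears in the drawing. On the right, C1 carries the cyano group, attached through C3, and N8 is now the bare end. The formal charges are gone from the drawing. Two bonds change. C1-N8 breaks, and C1-C3 forms. C1 keeps its place in the ring and changes partner, from N8 to C3. A triple bond joins C3 and N8 on both sides of the arrow, so these two atoms stay bonded to each other throughout; what turns round is which of them is bonded to the ring. The two rings and the trifluoromethyl group are drawn the same from left to right. A path was followed from the saddle point down to both ends. How far have the two changing bonds come at that saddle point, and where does this step stand among others of its class?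

At B3LYP-D3(BJ)/def2-SVP in the gas phase: electronic energies, counted from the minimum at the reactant end of the path; a bond's progress is the share made of its change in Wiberg bond order between the path's two ends.

The step has a barrier of 42.0 kcal/mol and a reaction energy of -19.2 kcal/mol.

The saddle point has C1-C3 at 1.63 Å (bond order 0.69) and C1-N8 at 1.78 Å (bond order 0.45).

There the two forming and breaking bonds have come 61% of their way on the mean; in its class, 195 steps computed alike, the median is 61% and eight of ten lie between 53% and 62%: this step lies at that median.

Its class beside two others computed alike, in the order of their median reaction energies; each gives that median and the median of how far the bonds have come at the saddle points: a Diels-Alder reaction with an alkyne as the dienophile, 78 steps: -54.9 kcal/mol, 29%; this step's class, 195 steps: -19.3 kcal/mol, 61%; a 1,5-electrocyclisation of a vinyldiazo compound to a 3H-pyrazole, 58 steps: -2.4 kcal/mol, 41%.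

On a next step of this step's class allow for 8 points to either side of the class's median: eight of ten or more of its steps lie within that. At the more reliable ωB97M-V/def2-TZVP the median reaction energy for the 1,5-electrocyclisation of a vinyldiazo compound to a 3H-pyrazole would be about -9 kcal/mol in place of -2.4 kcal/mol.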